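Two molecules start both paths: `c1ccc([C:3]#[N+:7][S-:5])cc1` and `C[C:9](CC#N)=[CH2:2]`. In the one, a chain of three atoms runs from C3, which carries the phenyl ring, through N7 to S5. In the other, a carbon-carbon double bond joins C9, which carries a methyl group and a cyanomethyl group, to the methylene end C2. The two ends of the chain, C3 and S5, bond to the two ends of the double bond. Each drawn product holds a five-membered ring. On either path, C9-C2 drops to a single bond and C3-N7 drops to a double bond, and two new bonds form in the same step.

The paths part over which end goes to which. On the substituted carbon at carbon path, C3-C9 forms and S5-C2 forms: `c1ccc([C:3]#[N+:7][S-:5])cc1.C[C:9](CC#N)=[CH2:2]>>C[C@:9]1(CC#N)[C:3](c2ccccc2)=[N:7][S:5][CH2:2]1`. On the substituted carbon at sulfur path the partners swap, C3-C2 forms and S5-C9 forms: `c1ccc([C:3]#[N+:7][S-:5])cc1.C[C:9](CC#N)=[CH2:2]>>C[C@:9]1(CC#N)[S:5][N:7]=[C:3](c2ccccc2)[CH2:2]1`. The two products differ in the neighbour of sulfur, a methylene group in one and the substituted carbon in the other.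

As for the measures used below, the bond orders are of Wiberg's kind, in the IAO basis and the charges are IAO charges, at B3LYP-D3(BJ)/def2-SVP. Three questions stand open. How far have the new bonds come at each transition state? How high is each barrier? Do the charges on the reacting atoms differ between the two transition states?

Take the substituted carbon at carbon path, with C3 bonding to C9 and S5 bonding to C2. What stage has each of these bonds reached at the saddle point? C3-C9 has covered 30% of the way to its product bond order at the transition state of the substituted carbon at carbon path, and S5-C2 has covered 35% of the way to its product bond order.

Now the substituted carbon at sulfur path, with C3 bonding to C2 and S5 bonding to C9. The same question goes to this pair. C3-C2 has covered 29% of the way to its product bond order at the transition state of the substituted carbon at sulfur path, and S5-C9 has covered 24% of the way to its product bond order. Where on each path does the saddle point then lie? The transition state is early in both paths.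

How high do these two transition states stand above the common start? The level is ωB97M-V/def2-TZVP//B3LYP-D3(BJ)/def2-SVP in the gas phase, the energies are given in electronic energy and a barrier is counted from the separated molecules, unless something else is named. On this footing, the barrier in electronic energy above the separated molecules at ωB97M-V/def2-TZVP//B3LYP-D3(BJ)/def2-SVP in the gas phase on the substituted carbon at sulfur path, 10.4 kcal/mol, and that on the substituted carbon at carbon path, 11.4 kcal/mol, are about the same. Set side by side, the two come to one gap: the barrier in electronic energy above the separated molecules at ωB97M-V/def2-TZVP//B3LYP-D3(BJ)/def2-SVP in the gas phase of the substituted carbon at carbon path and that of the substituted carbon at sulfur path lie 1.0 kcal/mol apart, which counts as about the same. Can a verdict be drawn between them? The substituted carbon at sulfur path and the substituted carbon at carbon path lie too close to name a winner.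

What of the two drawn products, with their rings joined in different order? How do their reaction energies stand? The reaction energy in electronic energy between the separate, relaxed molecules of the two sides at ωB97M-V/def2-TZVP//B3LYP-D3(BJ)/def2-SVP in the gas phase on the substituted carbon at carbon path, -48.0 kcal/mol, is higher than that on the substituted carbon at sulfur path, -52.1 kcal/mol.

What differs at the two transition states, atom by atom? C3 and S5 stand on both paths, each with a new partner. For C3, the charge on C3 at the transition state of the substituted carbon at sulfur path, 0.12 e, is more positive than that at the transition state of the substituted carbon at carbon path, 0.09 e. For S5, the charge on S5 at the transition state of the substituted carbon at sulfur path, 0.00 e, is more negative than that at the transition state of the substituted carbon at carbon path, 0.08 e.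

The two carbons of the old double bond come next. The methylene end shows -0.29 e on C2 at the transition state of the substituted carbon at carbon path and -0.32 e on C2 at the transition state of the substituted carbon at sulfur path. The substituted carbon shows -0.01 e on C9 at the transition state of the substituted carbon at carbon path and 0.05 e on C9 at the transition state of the substituted carbon at sulfur path.

The same two transition states also have a second pair of barriers, and the barrier in electronic energy above the separated molecules at B3LYP-D3(BJ)/def2-SVP in the gas phase on the substituted carbon at carbon path, 7.2 kcal/mol, is higher than that on the substituted carbon at sulfur path, 5.4 kcal/mol.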